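`CC(=O)C[N+:6]([B-:3](F)(F)[CH2:1][CH:9]=[CH2:8])=[CH2:5]`

Reading the drawing: boron carries two fluorines and an allyl group through C1, and it is also bonded to N6, which holds a methylene end, C5, by a double bond and bears one further carbon substituent: `CC(=O)C[N+:6]([B-:3](F)(F)[CH2:1][CH:9]=[CH2:8])=[CH2:5]>>CC(=O)C[N:6]([B:3](F)F)[CH2:5][CH2:8][CH:9]=[CH2:1]`.

The step drawn here, read from left to right, is a transfer of the allyl group from boron to the imine carbon within the adduct of an allylborane with an imine, over a ring of six, giving an aminoborane.

The reactant has formal charges on two neighbouring atoms: plus on N6, minus on B3. C5 bears two hydrogens and nothing else beyond N6. The allyl chain runs C1, C9, C8, with C1 a methylene attached to boron, C9 bearing one hydrogen and C8 a terminal methylene double-bonded to C9. The carbon substituent on N6 is a methylene joined to a ketone carbonyl with a methyl group on it. In the product C8-C5 is a new bond, and C1-B3 breaks. C8-C9 drops to a single bond, C9-C1 rises to a double bond, and N6-C5 drops to a single bond. The product's chain on nitrogen runs C5, C8, C9, C1 and ends in a terminal alkene, with C1 as its methylene end. B3 has three bonds there, to two fluorines and N6, and neither B3 nor N6 carries a formal charge.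

The geometries are those optimised in the gas phase, and a solvent model enters by single-point energies on them; the zero of every barrier is the reactant at its lowest located minimum; all barriers rest on electronic energies from B3LYP-D3(BJ)/def2-SVP. This step's barrier is 4.4 kcal/mol in the gas phase and 5.1 kcal/mol in a conductor-like polarizable continuum model of toluene, a shift of +0.7 kcal/mol with the change of medium. With 81 steps of this class counted, the shift of the barrier has +1.2 kcal/mol as its median and +0.5 kcal/mol to +1.8 kcal/mol as the span of eight in ten; this step is one of the counted; it lies within that span. When a further step of the class is taken up, the barrier in the gas phase plus 1.2 kcal/mol serves as the estimate of the one in the conductor-like model of toluene, the margin being 0.7 kcal/mol, the farthest that the span runs from its median; such a margin leaves the continuum model's own error aside; at 0.7 kcal/mol the margin is over half of the median's 1.2 kcal/mol: the rule says which way the barrier shifts rather than how far. On the present step 4.4 kcal/mol plus 1.2 kcal/mol comes out at 5.6 kcal/mol, and the calculation in the conductor-like model of toluene has 5.1 kcal/mol; the two lie 0.5 kcal/mol apart, inside the margin; with nothing added the gap would be 0.7 kcal/mol.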